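The forecaster had the two drawn molecules, the list of bonds that change, and the method to be used; it had no energy, no distance and no bond order from the calculation. To fix the names, partner A is `[CH2:2]=[CH:7][C:8](=[CH2:1])Cl`, which bears C1, C2, C7 and C8, and partner B is `O=C1C=CC(=O)[C:3](Br)=[CH:5]1`, which bears C3 and C5. As drawn, partner A is a four-carbon chain of two double bonds, with chlorine on the inner carbon C8 and two methylene ends, C1 and C2. In partner B a six-membered ring holds two carbonyl groups, and the reacting double bond joins C3, which bears bromine, to C5, which bears hydrogen. C2-C5 forms and C1-C3 forms. C2-C7 drops to a single bond, C8-C1 drops to a single bond and C5-C3 drops to a single bond, while C7-C8 rises to a double bond. A new six-membered ring is the result, with bromine and hydrogen on the two carbons shared by both rings.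

The forecaster reasoned that the two carbonyl groups pull electron density away from C3 and C5. It thought that the chlorine on C8 should leave C1 a poorer attacking end than C2, which is probably mistaken, since π donation from the chlorine usually makes C1 the more nucleophilic end. The forecaster argued that the bromine on C3 would stand in the way of the bond to that carbon. From both arguments it expected C2-C5 to be fairly short at the transition state, and it expected C1-C3 to remain long. For the barrier, the forecaster judged the ring double bond to be well prepared for attack by its carbonyl groups, and it thought that the chlorine would slow things only mildly. It expected the exo approach and the bromine to add something to the cost. The forecaster assumed that much energy would be released, and it concluded that the transition state should sit on the early side.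

Now to the optimised saddle point, where the reacting atoms form a ring of six atoms in the exo arrangement. It shows a single imaginary frequency of 452i cm-1. The bond at the hydrogen-bearing carbon comes out with a C2-C5 distance of 2.19 Å at the transition state. The forecast of 2.18 Å for C2-C5 is 0.01 Å shorter than the calculated value and counts as a hit. At the bromine-bearing carbon, the structure has a C1-C3 distance of 2.31 Å. On this second contact, the forecast of 2.48 Å for C1-C3 is 0.17 Å longer than the calculated value. For scale, the finished ring has a C2-C5 distance of 1.55 Å at the product end of the path and a C1-C3 distance of 1.52 Å.

The next question is how the electrons are shared out at that point. A word on terms: by bond order is meant the Wiberg bond order in the IAO basis, by charge the IAO charge, at B3LYP-D3(BJ)/def2-SVP. Between the two molecules, partner A has given up 0.17 e of charge at the transition state. The two new contacts appear as C2-C5 with a bond order of 0.38 at the transition state and C1-C3 with a bond order of 0.33. Within partner A the calculation finds C2-C7 with a bond order of 1.48, C8-C1 with a bond order of 1.47 and C7-C8 with a bond order of 1.35. The double bond of partner B stands as C5-C3 with a bond order of 1.39. Seen as progress, on average the two forming bonds stand at 36% of their change in bond order. Regarding the place of the saddle point on the path, the blind forecast that the transition state would be early holds: the saddle point is early.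

What remains is the energy. As to conventions, what follows is electronic energy at B3LYP-D3(BJ)/def2-TZVP on geometries from B3LYP-D3(BJ)/def2-SVP in the gas phase wherever nothing else is named, with each barrier counted from the separated molecules. Ring formation comes with a reaction energy of -37.4 kcal/mol in electronic energy between the separate, relaxed molecules of the two sides at B3LYP-D3(BJ)/def2-TZVP//B3LYP-D3(BJ)/def2-SVP in the gas phase. The climb to the exo saddle point is a barrier in electronic energy above the separated molecules at B3LYP-D3(BJ)/def2-TZVP//B3LYP-D3(BJ)/def2-SVP in the gas phase that comes to 15.1 kcal/mol. For that height, the blind forecast of 14.5 kcal/mol for the barrier in electronic energy above the separated molecules at B3LYP-D3(BJ)/def2-TZVP//B3LYP-D3(BJ)/def2-SVP in the gas phase lies 0.6 kcal/mol under the calculated value and counts as a hit. This step's reaction energy is better taken from ωB97M-V/def2-TZVP, which on the same geometries gives -46.9 kcal/mol.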